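The nitrone `CC(=O)/[CH:8]=[N+:3](/C)[O-:2]` carries an acetyl group on its carbon C8 and a methyl group on N3, while O2 bears no substituent. In the alkyne `N#CC[C:6]#[CH:5]`, C6 bears a cyanomethyl group and C5 bears a hydrogen atom. A methylene group stands between C6 and the cyano group. Each end of the nitrone can meet either end of the alkyne, and the fork consists of two orientations. The substituted carbon at oxygen path, `CC(=O)/[CH:8]=[N+:3](/C)[O-:2].N#CC[C:6]#[CH:5]>>CC(=O)[C@@H:8]1[N:3](C)[O:2][C:6](CC#N)=[CH:5]1`, forms C8-C5 and O2-C6. The substituted carbon at carbon path, `CC(=O)/[CH:8]=[N+:3](/C)[O-:2].N#CC[C:6]#[CH:5]>>CC(=O)[C@@H:8]1[N:3](C)[O:2][CH:5]=[C:6]1CC#N`, forms C8-C6 and O2-C5. Each drawn product contains a five-membered ring of C8, N3, O2, C5 and C6, and the two differ in the ring position of the cyanomethyl group. In each, C8-N3 drops to a single bond and C5-C6 drops to a double bond.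

The forecaster reasoned that C6 next to C8 would bring the cyanomethyl group close to the acetyl group, whereas C6 at O2 would keep the two groups apart. The forecaster argued that the acetyl group would concentrate the acceptor lobe of the nitrone on C8, and that the larger donor lobe of the alkyne should sit on the terminal carbon C5. The forecaster judged that both effects would favour forming C8-C5 and O2-C6. The forecaster expected that the substituted carbon at oxygen path would have the lower barrier.

Unless something else is named, an energy here is an electronic energy at ωB97M-V/def2-TZVP on geometries from B3LYP-D3(BJ)/def2-SVP in the gas phase and a barrier is counted from the separated molecules. The blind forecast that the substituted carbon at oxygen path would have the lower barrier does not hold: the barrier in electronic energy above the separated molecules at ωB97M-V/def2-TZVP//B3LYP-D3(BJ)/def2-SVP in the gas phase on the substituted carbon at oxygen path, 9.1 kcal/mol, and that on the substituted carbon at carbon path, 9.1 kcal/mol, are about the same. In the calculation, the barrier in electronic energy above the separated molecules at ωB97M-V/def2-TZVP//B3LYP-D3(BJ)/def2-SVP in the gas phase of the substituted carbon at carbon path and that of the substituted carbon at oxygen path lie 0.0 kcal/mol apart, which counts as about the same. The substituted carbon at oxygen path and the substituted carbon at carbon path lie too close to name a winner.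

The two saddle points can now be set side by side. In each, the reacting atoms form a ring of five atoms, and the shape is s-trans: the carbonyl group on C8 has its oxygen on the side of its bond to C8 away from the double bond C8-N3. By bond order is meant the Wiberg bond order in the IAO basis, by charge the IAO charge, at B3LYP-D3(BJ)/def2-SVP. For the orientation with C5 at C8, C8-C5 has made 34% of its change in bond order at the transition state of the substituted carbon at oxygen path, and O2-C6 has made 31% of its change in bond order. For the orientation with C6 at C8, C8-C6 has made 32% of its change in bond order at the transition state of the substituted carbon at carbon path, and O2-C5 has made 34% of its change in bond order. Comparing the two forming bonds of this orientation, O2-C5 and C8-C6 are about equally far along at the transition state of the substituted carbon at carbon path. As for the position along the reaction path, the transition state is early in both paths.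

The charges at these saddle points come next, beginning with the nitrone. At its carbon end, the charge on C8 at the transition state of the substituted carbon at oxygen path, -0.08 e, and that at the transition state of the substituted carbon at carbon path, -0.09 e, are about the same. At its oxygen end, the charge on O2 at the transition state of the substituted carbon at carbon path, -0.39 e, is more positive than that at the transition state of the substituted carbon at oxygen path, -0.42 e. The alkyne carbons then complete the comparison. The optimised saddle point with C5 at C8 has a charge of -0.24 e on C5 at the transition state of the substituted carbon at oxygen path beside a charge of 0.03 e on C6. The one with C6 at C8 has a charge of -0.08 e on C6 at the transition state of the substituted carbon at carbon path beside a charge of -0.14 e on C5.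

The two ring products can also be compared: the reaction energy in electronic energy between the separate, relaxed molecules of the two sides at ωB97M-V/def2-TZVP//B3LYP-D3(BJ)/def2-SVP in the gas phase on the substituted carbon at oxygen path, -53.3 kcal/mol, and that on the substituted carbon at carbon path, -52.9 kcal/mol, are about the same. A second pair of barriers comes from the method used for the geometries: the barrier in electronic energy above the separated molecules at B3LYP-D3(BJ)/def2-SVP in the gas phase on the substituted carbon at oxygen path, 5.7 kcal/mol, and that on the substituted carbon at carbon path, 5.1 kcal/mol, are about the same.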